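`CC(=O)/[CH:6]=[CH:1]/[CH2:4][O:7][C:5](C)=[CH2:2]>>CC(=O)[C@H:6]([CH2:2][C:5](C)=[O:7])[CH:1]=[CH2:4]`

`C[C:5](=[CH2:2])[O:7][CH2:4]/[CH:1]=[CH:6]/C(=O)C(F)(F)F>>C[C:5]([CH2:2][C@@H:6](C(=O)C(F)(F)F)[CH:1]=[CH2:4])=[O:7]`

Taken from left to right as drawn, the one reaction is a Claisen-type [3,3]-sigmatropic rearrangement of an allyl vinyl or allyl aryl ether, sulfide or amine and so is the other.

One change separates the two drawings: the acetyl member has an acetyl group on C6 where the trifluoroacetyl member has a trifluoroacetyl group, with three fluorines in place of the three hydrogens on that group's methyl carbon. The left-hand side of each reaction is an open-chain ether. O7 links C5 to C4. C5 bears a methyl group and a double bond to the methylene end C2, while C4 is a methylene carbon attached to C1, and C1 is double-bonded to C6. The right-hand side is an open-chain diketone. In both members C2-C6 forms and O7-C4 breaks. C5-O7 rises to a double bond, and so does C4-C1, which leaves a vinyl group on C6. C2-C5 drops to a single bond, and C1-C6 drops to a single bond. The changed group stands on C6 on both sides, directly on an atom whose bonds change. On the left-hand side C6 is an alkene carbon; on the right-hand side it is a saturated carbon that also bears C2, C1 and a hydrogen. The fluorines of the trifluoroacetyl member stand further off, on the carbon beyond the group's carbonyl carbon.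

Gas phase and electronic energy are common to the four reaction energies; both reaction energies are defined alike: the difference between the reactant and the product, each at its lowest located minimum, with the left-hand side subtracted; at neither level is a structure relaxed again: reactants and products stand as optimised at B3LYP-D3(BJ)/def2-SVP; lower means further towards the negative; at 1.0 kcal/mol or less apart, two reaction energies are too close to call.

The acetyl member has a reaction energy of -18.4 kcal/mol at B3LYP-D3(BJ)/def2-SVP, the trifluoroacetyl member one of -15.8 kcal/mol: a difference of 2.6 kcal/mol, and the acetyl member lies lower.

The acetyl member's reaction energy at ωB97M-V/def2-TZVP amounts to -20.2 kcal/mol, the trifluoroacetyl member's to -17.3 kcal/mol: a difference of 2.9 kcal/mol, and the acetyl member lies lower.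

The difference, the trifluoroacetyl member's reaction energy less the acetyl member's, is itself a reaction energy: that of a formal exchange, the trifluoroacetyl member's reaction run forwards and the acetyl member's run backwards.

The shifts from B3LYP-D3(BJ)/def2-SVP to ωB97M-V/def2-TZVP are -1.8 kcal/mol (the acetyl member) and -1.5 kcal/mol (the trifluoroacetyl member); with its sign, the difference is +2.6 kcal/mol before and +2.9 kcal/mol after the change, 0.3 kcal/mol apart.

From 1,490 reactions of this class 1,459 pairs were formed and counted: the median sizes are 1.1 kcal/mol for the shift of a reaction energy and 0.7 kcal/mol for the change of a difference; in eight pairs out of ten the change stays at 1.5 kcal/mol or less; a lower member is named at B3LYP-D3(BJ)/def2-SVP in 1,071 pairs; at ωB97M-V/def2-TZVP that member stays lower in 929, gives way in 1, and the call is too close in 141; this pair was itself counted.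

For a pair of the class that was not counted, the difference at B3LYP-D3(BJ)/def2-SVP is kept as the estimate at ωB97M-V/def2-TZVP, with 1.5 kcal/mol either way covering eight cases out of ten; of the 1,071 ranked pairs the ranking survives in 929; one reaction energy alone shifts by 1.1 kcal/mol in the median, more than the 0.7 kcal/mol of a difference but short of double; the counts compare one setting with the other and give no verdict on either level.

The rule, applied to this pair, misses by 0.3 kcal/mol, within the 1.5 kcal/mol allowed; the acetyl member stays the lower member, at B3LYP-D3(BJ)/def2-SVP and at ωB97M-V/def2-TZVP.

How often such an estimate holds was counted on some computed cases of the class; for further cases it may hold less often.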